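How far along its path does the saddle point of this step lie, and does the step go with the others of its class?

Let us begin at the reactant end of the path, before any bond has started to change, with the step as drawn: `Fc1ccccc1[C:4]1=[CH:9][CH2:2][N:3]=[N:6][CH2:1]1>>Fc1ccccc1[C:4]([CH:9]=[CH2:2])=[CH2:1].[N:3]#[N:6]`. The step drawn here, read from left to right, is a retro-Diels-Alder loss of dinitrogen from a 3,6-dihydropyridazine to a diene.

Take the reactant, `Fc1ccccc1[C:4]1=[CH:9][CH2:2][N:3]=[N:6][CH2:1]1`, and walk round its ring. The ring has six members, four carbons and two nitrogens. Starting at C4, a double bond runs to C9. C9 is joined to the methylene carbon C2, C2 to N3, N3 by a double bond to N6, N6 to the methylene carbon C1, and C1 back to C4.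

Now ask what the ring carries. C4 bears a fluorophenyl group, with the fluorine in the ortho position of the phenyl ring. That is the one group on the ring beyond hydrogen. C9 carries one hydrogen, C2 and C1 carry two hydrogens each, and the two nitrogens carry nothing beyond their ring bonds. The aryl group therefore stands directly on a reacting atom. C1 is the direct neighbour of that atom, and C2 lies two bonds away from it, through C9.

Next, compare the two sides of the arrow. Two bonds break, C2-N3 and C1-N6. These are the two links that hold the nitrogens in the ring, so with both lost the ring is open and the nitrogen pair leaves as a separate molecule, `[N:3]#[N:6]`. Within that pair, N6-N3 rises to a triple bond.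

The four carbons stay linked as a chain running C1, C4, C9, C2, and their bonds change order. C2-C9 rises to a double bond. C4-C1 rises to a double bond. C9-C4 drops to a single bond. The result is the diene `[CH2:2]=[CH:9][C:4](=[CH2:1])c1ccccc1F`, with the fluorophenyl group on C4 and with C1 and C2 as its two methylene ends.

No hydrogen moves from one atom to another, and each of the six changing bonds joins atoms already joined in the reactant. What remains to ask is how far C2-N3 and C1-N6 have come at the saddle point.

A bond's progress is the share made of its change in Wiberg bond order from end to end of the path; the energies, electronic, in the gas phase, at B3LYP-D3(BJ)/def2-SVP, count from the minimum at the reactant end of the path. The barrier comes to 10.2 kcal/mol, the reaction energy to -30.1 kcal/mol. At the saddle point C2-N3 measures 1.88 Å (bond order 0.55) and C1-N6 measures 1.79 Å (bond order 0.61). On the mean the two breaking bonds have come 39% of their way at the saddle point; the 274 steps of its class computed alike show a median of 38%, eight of ten between 35% and 41%: this step lies inside that span. Halved at the median of their reaction energies, -31.5 kcal/mol, these steps show a median of 38% at the saddle points of the more downhill half and of 39% in the other half: in this class the two halves do not part clearly; this step is of the less downhill half. Three classes, computed alike and ordered by their median reaction energies, each with that median and, behind it, the median of how far the bonds have come at its saddle points: this step's own class, 274 steps: -31.5 kcal/mol, 38%; 251 steps of the kind a [2+2] cycloaddition of two ketenes to a 4-alkylidene beta-lactone (the diketene type): -30.8 kcal/mol, 33%; 158 steps of the kind a loss of carbon monoxide from a furan-2,3-dione to an alpha-oxoketene: +18.8 kcal/mol, 69%. For steps of this kind the more reliable ωB97M-V/def2-TZVP puts the reaction energy about 5 kcal/mol lower than B3LYP-D3(BJ)/def2-SVP does, which would make it about -35 kcal/mol for this step. At ωB97M-V/def2-TZVP the median reaction energy for this step's class would be about -36 kcal/mol in place of -31.5 kcal/mol.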